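Which groups sit at the reacting atoms? In the nitrile ylide `[CH:2]#[N+:8][CH2-:9]`, C2 carries one hydrogen and is triply bonded to N8, which holds the formal positive charge. C9, on the other side of N8, carries two hydrogens and the formal negative charge. In the alkyne `Fc1ccc(C[C:7]#[CH:6])cc1`, C6 is the terminal carbon with one hydrogen, and C7 carries a methylene group that links it to a benzene ring with fluorine in the para position.

What stands on the other side? The product `Fc1ccc(C[C:7]2=[CH:6][CH2:9][N:8]=[CH:2]2)cc1` is a single molecule, with no formal charge and a new ring of five atoms.

The step drawn here, read from left to right, is a 1,3-dipolar cycloaddition of a nitrile ylide to an alkyne.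

Which bonds are new, and which are gone? C2-C7 and C9-C6 are the two new bonds, each joining an end of the ylide to a carbon of the alkyne. No bond is gone in the drawing.

What do the reacting atoms look like in the product? C7-C6, triple in the alkyne, is a double bond in the product, and the carbon-nitrogen triple bond of the ylide is a double bond there too. C9 is the saturated member of the ring, and C7 has three carbon neighbours.

The energies are electronic, in the gas phase; one set of geometries, optimised at B3LYP-D3(BJ)/def2-SVP, serves both levels; by reaction energy is meant the difference between the separate, relaxed molecules of the two sides.

This step's reaction energy reads -92.9 kcal/mol at B3LYP-D3(BJ)/def2-SVP and -95.7 kcal/mol at ωB97M-V/def2-TZVP, a shift of -2.8 kcal/mol.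

Within the class, over 296 counted steps, the shift has its median at -2.9 kcal/mol; -4.5 kcal/mol to -2.2 kcal/mol holds eight of ten; among those counted, this step lies inside that span.

Given a further step of the class, the estimate of the reaction energy at ωB97M-V/def2-TZVP is the value at B3LYP-D3(BJ)/def2-SVP less 2.9 kcal/mol, with a margin of 1.6 kcal/mol, as far as that span reaches from the median; that margin is on the change of level alone.

Applied to this step, the rule turns -92.9 kcal/mol into -95.8 kcal/mol (less 2.9 kcal/mol), where ωB97M-V/def2-TZVP gives -95.7 kcal/mol, a gap of 0.1 kcal/mol, inside the margin.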